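`C[C:1](=[O:4])/[CH:5]=[CH:9]\[O:6][CH:3]=O>>C/[C:1]([O:4][CH:3]=O)=[CH:5]/[CH:9]=[O:6]`

`C[C:1](=[O:4])/[CH:5]=[CH:9]\[O:6][C:3](=O)c1cccc(Cl)c1>>C/[C:1]([O:4][C:3](=O)c1cccc(Cl)c1)=[CH:5]/[CH:9]=[O:6]`

The two reactions shown share their class: either one, taken from left to right as drawn, is a 1,5-shift of an acyl group between the two oxygens of an enol ester of a 1,3-dicarbonyl compound.

The hydrogen member and the 3-chlorophenyl member share one labelled chain: O4 on C1, then C5, C9 and O6, with a methyl group on C1 and a carbonyl oxygen on C3. On the left-hand side of each stands an enol ester whose acyl carbon C3 is attached to O6, the enol oxygen on C9, and whose O4 is the carbonyl oxygen of C1. On the right-hand side stands an enol ester whose C3 is attached to O4, now the enol oxygen on C1, and whose O6 is the carbonyl oxygen of C9. The O4-C3 bond forms and the O6-C3 bond breaks. C1-C5 rises to a double bond, and C9-O6 rises to a double bond. O4-C1 drops to a single bond, and C5-C9 drops to a single bond. The one group that is changed stands on C3: a hydrogen atom in the hydrogen member, a 3-chlorophenyl group in the 3-chlorophenyl member. On both sides of each reaction it is attached directly to C3, an atom whose bonds change. In the 3-chlorophenyl member the chlorine sits further off, on a ring carbon separated by one ring carbon from the ring atom attached to C3.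

One definition serves both members: right-hand side less left-hand side, taken between the reactant and the product, each at its lowest located minimum; the structures of reactants and products were optimised once, at B3LYP-D3(BJ)/def2-SVP, and their harmonic frequencies come from that level too; reaction energies are ranked with their signs, the more negative being the lower, and not ranked at 1.0 kcal/mol or less apart; only the kind of energy changes; level and medium stay B3LYP-D3(BJ)/def2-SVP and the gas phase; each free energy is that of ideal gases at 1 atm and 298.15 K.

Taken in electronic energy, the reaction energy is 2.7 kcal/mol in the hydrogen member's case and 3.6 kcal/mol in the 3-chlorophenyl member's, 0.9 kcal/mol from each other: no lower member is named.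

In free energy, 2.3 kcal/mol is computed as the reaction energy of the hydrogen member, 3.8 kcal/mol as that of the 3-chlorophenyl member; the difference comes to 1.5 kcal/mol, and the lower value belongs to the hydrogen member.

The 3-chlorophenyl member's reaction energy less the hydrogen member's equals the energy of an exchange on paper, in which the 3-chlorophenyl member's reaction runs forwards and the hydrogen member's backwards.

Between electronic energy and free energy the shifts in reaction energy are -0.4 kcal/mol for the hydrogen member, +0.2 kcal/mol for the 3-chlorophenyl member; that takes the difference from +0.9 kcal/mol to +1.5 kcal/mol: a change of 0.6 kcal/mol.

In this class, where 294 pairs of 224 reactions are counted, by size, reaction energies shift by 0.4 kcal/mol in the median and differences change by 0.4 kcal/mol; eight in ten differences change by no more than 0.8 kcal/mol; of 76 pairs with a lower member in electronic energy, that member is still the lower in free energy in 54, the other one in none, and the call is too close in 22; this pair is one of the pairs counted for the class.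

Given a further pair from this class, the difference in electronic energy serves as the estimate in free energy, to within 0.8 kcal/mol eight times out of ten; the lower member stays the lower in 54 of 76 pairs that can be ranked; single reaction energies are shifted no more than differences in this class: 0.4 kcal/mol against 0.4 kcal/mol in the median; the counts compare one setting with the other and give no verdict on the harmonic treatment.

The rule, applied to this pair, misses by 0.6 kcal/mol, within the 0.8 kcal/mol allowed; no ranking can be given in electronic energy; in free energy the hydrogen member is the lower.

How often such an estimate holds was counted on some computed cases of the class; for further cases it may hold less often.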